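Two structures are drawn, `[BH3-:6][NH2+:8]CC(=O)OC` and `[BH3-:6][NH2+:8]c1ccc(F)cc1`, and in each of them N8 carries H8 and is bonded to B6, which carries H6. The group on N8 is the one change: a (methoxycarbonyl)methyl group in one member, a 4-fluorophenyl group in the other. Both meet the same partner, `[CH2:1]=[N:7]COC`, in which N7 is doubly bonded to C1. The (methoxycarbonyl)methyl member runs as `COC(=O)C[NH2+:8][BH3-:6].COC[N:7]=[CH2:1]>>COC(=O)C[NH:8][BH2:6].COC[NH:7][CH3:1]`, and the 4-fluorophenyl member differs only in the group on N8. H6-C1 and H8-N7 form, while B6-H6 and H8-N8 break, so the changed group sits on an atom that loses a bond and right next to B6.

From the structures one would expect the ease of hydride release from boron to govern this transfer. The forecaster reasoned that an alkyl group bearing an ester would leave N8 a reasonably strong donor toward B6. Mistakenly treating the nitrogen lone pair as free to conjugate, though in the drawn amine-borane it is tied up in the bond to B6, the forecaster held that an aryl group on N8 should instead pull it into the ring and make the hydrides on B6 less hydridic. The forecaster argued that a more acidic H8 would not make up for that loss. The forecaster concluded that the (methoxycarbonyl)methyl member would have the lower barrier, and it guessed the size of the gap.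

Energies are given in electronic energy at ωB97M-V/def2-TZVP//B3LYP-D3(BJ)/def2-SVP in the gas phase and a barrier is counted from the separated molecules, unless something else is named. The blind forecast that the (methoxycarbonyl)methyl member would have the lower barrier does not hold: the barrier in electronic energy above the separated molecules at ωB97M-V/def2-TZVP//B3LYP-D3(BJ)/def2-SVP in the gas phase for the 4-fluorophenyl member, 10.2 kcal/mol, is lower than that for the (methoxycarbonyl)methyl member, 12.8 kcal/mol. On the size of the gap, the blind forecast of 2.0 kcal/mol for the gap by which the (methoxycarbonyl)methyl member would lie below the other, both barriers taken in electronic energy above the separated molecules at ωB97M-V/def2-TZVP//B3LYP-D3(BJ)/def2-SVP in the gas phase, came out 4.6 kcal/mol too large. In the calculation, the barrier in electronic energy above the separated molecules at ωB97M-V/def2-TZVP//B3LYP-D3(BJ)/def2-SVP in the gas phase of the 4-fluorophenyl member lies 2.6 kcal/mol below that of the (methoxycarbonyl)methyl member.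

The transition states come next. The charges are IAO charges and the bond orders are of Wiberg's kind, in the IAO basis, at B3LYP-D3(BJ)/def2-SVP. The transition state is early in both members. For the transfer of H8, which leaves the atom bearing the changed group, at the transition state of the (methoxycarbonyl)methyl member, H8-N7 and H8-N8 are about equally far along, and at the transition state of the 4-fluorophenyl member, H8-N8 and H8-N7 are about equally far along. For the transfer of H6, at the transition state of the (methoxycarbonyl)methyl member, B6-H6 and H6-C1 are about equally far along, and at the transition state of the 4-fluorophenyl member, B6-H6 and H6-C1 are about equally far along. The two members are about the same in the mean share of their change in bond order that the four forming and breaking bonds have made, the charge on H8, the charge on N8, the charge on C1 and the synchronicity, all at the transition state.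

The two members part on the atoms that remain. At the boron end, the charge on B6 at the transition state of the 4-fluorophenyl member, -0.26 e, is more negative than that at the transition state of the (methoxycarbonyl)methyl member, -0.20 e. On the migrating atom itself, the charge on H6 at the transition state of the (methoxycarbonyl)methyl member, 0.03 e, is more positive than that at the transition state of the 4-fluorophenyl member, 0.00 e. At the end of the step, the reaction energy in electronic energy between the separate, relaxed molecules of the two sides at ωB97M-V/def2-TZVP//B3LYP-D3(BJ)/def2-SVP in the gas phase for the 4-fluorophenyl member, -35.0 kcal/mol, is lower than that for the (methoxycarbonyl)methyl member, -30.3 kcal/mol. Another reading of the two barriers comes from the level that supplied the geometries: the barrier in electronic energy above the separated molecules at B3LYP-D3(BJ)/def2-SVP in the gas phase for the 4-fluorophenyl member, 1.4 kcal/mol, is lower than that for the (methoxycarbonyl)methyl member, 3.0 kcal/mol. Back at the transition states, the atom receiving H8 remains to be compared: the charge on N7 at the transition state of the 4-fluorophenyl member, -0.35 e, is more positive than that at the transition state of the (methoxycarbonyl)methyl member, -0.39 e.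

Does the charge on N7 at the transition state go along with the barrier in this pair?

In this pair the lower barrier in electronic energy above the separated molecules at ωB97M-V/def2-TZVP//B3LYP-D3(BJ)/def2-SVP in the gas phase goes with the less negative charge on N7 at the transition state.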